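Looking at `COC/[CH:4]=[CH:9]/[CH2:3][O:7][C:2](C)=[CH2:5]` on the board, the forecaster thought at once of a pericyclic shift through a six-membered array. The forecaster assumed a chair for that array. We can read the connectivity for ourselves. O7 joins C2 and C3, C2 bears a methyl group and a terminal methylene C5, and C3 is attached to C9, which is double-bonded to C4. C4 carries the methoxymethyl group. On the way to `COC[C@@H:4]([CH2:5][C:2](C)=[O:7])[CH:9]=[CH2:3]`, C5-C4 forms and O7-C3 breaks. In the drawn structures C2-O7 rises to a double bond and C3-C9 rises to a double bond. C5-C2 drops to a single bond, and C9-C4 drops to a single bond.

What did the forecaster make of the substituents? The forecaster reasoned that the methyl group on C2 would take a little off the barrier. It thought the methoxymethyl group on C4 would cost next to nothing in the chair. The forecaster argued that the gas phase would offer no stabilisation to a polarised transition state, so it expected a barrier in the ordinary range for ethers of this type.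

On geometry, the forecaster pictured the breaking carbon-oxygen bond as stretched well past its normal length, while it expected the forming carbon-carbon bond to be still long. Finally, the forecaster reasoned that making a ketone from an enol ether should release a good deal of energy, so it expected the transition state to lie close to the reactant.

Now we turn to the calculation, geometry before energy. The reacting atoms form a ring of six atoms in a chair, and the path runs in one stage. We take the breaking bond and follow its stretch: the path starts with O7-C3 measuring 1.42 Å at the reactant end of the path, and the saddle point has O7-C3 measuring 1.90 Å at the transition state. For this bond, the forecast of 1.90 Å for O7-C3 was exactly right, which counts as a hit. Across the ring, the optimised saddle point shows C5-C4 measuring 2.32 Å, and the path ends with C5-C4 measuring 1.54 Å at the product end of the path. The blind forecast of 2.25 Å for C5-C4 at the transition state was 0.07 Å too short, which counts as a hit.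

Lengths tell us where the atoms are; for how much bonding is there we need another measure. A word on definitions: the bond orders are of Wiberg's kind, in the IAO basis and the charges are IAO charges, at B3LYP-D3(BJ)/def2-SVP. At the two ends of the ring we find an O7-C3 bond order of 0.45 at the transition state and a C5-C4 bond order of 0.31. The four bonds in between come in pairs: a C2-O7 bond order of 1.35 with a C3-C9 bond order of 1.38, and then a C5-C2 bond order of 1.48 with a C9-C4 bond order of 1.50. Put as progress, O7-C3 has covered 52% of the way to its product bond order, and C5-C4 has covered 32% of the way to its product bond order. The analysis also reports a synchronicity of 0.76 at the transition state. Let us look at oxygen too: we have O7 with a charge of -0.35 e at the reactant end of the path and O7 with a charge of -0.42 e at the transition state.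

How far along does that place the saddle point as a whole? In the calculation, the two forming and breaking bonds have made 42% of their change in bond order on average. As to its position on the path, the blind forecast that the transition state would be early does not hold: the transition state is central.

That leaves the energies, and we fix the convention before writing any on the board: energies are given in electronic energy at ωB97M-V/def2-TZVP//B3LYP-D3(BJ)/def2-SVP in the gas phase, unless something else is named, and a barrier is counted from the reactant at its lowest located minimum. From one side of the arrow to the other we get a reaction energy of -20.0 kcal/mol in electronic energy between the separate, relaxed molecules of the two sides at ωB97M-V/def2-TZVP//B3LYP-D3(BJ)/def2-SVP in the gas phase. The climb to the chair comes out as a barrier of 32.7 kcal/mol in electronic energy above the reactant at its lowest located minimum at ωB97M-V/def2-TZVP//B3LYP-D3(BJ)/def2-SVP in the gas phase. Against that value, the blind forecast of 26.0 kcal/mol for the barrier in electronic energy above the reactant at its lowest located minimum at ωB97M-V/def2-TZVP//B3LYP-D3(BJ)/def2-SVP in the gas phase was 6.7 kcal/mol too low.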